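On seeing `C/[N:4]=[N+:2](\C)[N-:5]C.COC(=O)[CH:1]=[CH2:3]>>COC(=O)[C@@H:1]1[N:5](C)[N:2](C)[N:4](C)[CH2:3]1`, the forecaster thought of the three-nitrogen chain closing onto the carbon-carbon double bond in a single transition state. The step drawn here, read from left to right, is a 1,3-dipolar cycloaddition of an azimine to an alkene. Partner A is `C/[N:4]=[N+:2](\C)[N-:5]C`, which bears N2, N4 and N5, and partner B is `[CH2:3]=[CH:1]C(=O)OC`, which bears C1 and C3. N2 stands in the middle of the chain and bears the formal positive charge, N5 bears the formal negative charge, and N4 is joined to N2 by a double bond. Each of the three nitrogens carries a methyl group. In the alkene, C1 bears the ester group and C3 is the methylene end. No atom leaves, so every atom of both partners is found again in the product. The ring drawn in the product has five atoms: C1, N5, N2, N4 and C3. N4-C3 and N5-C1 are the new bonds, N4-N2 drops to a single bond, and C3-C1 drops to a single bond. In the product all three nitrogens are neutral, and each is bonded to three atoms.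

The forecaster judged N4 and N5 to be close to equivalent ends of the chain. It reasoned that the alkene would therefore set the difference between the two new bonds. It reasoned that the ester group would make C3 the more electrophilic carbon and that negative charge developing at C1 could spread onto the carbonyl. It also thought that C3 would be the easier carbon to reach and that C1 would have to take its bond next to the ester. The forecaster concluded that N4-C3 should be the shorter new bond and N5-C1 the longer one. Nitrogen-rich chains of this sort should react readily with an electron-poor alkene, the forecaster reasoned. It assumed that a bimolecular step should still pay an entropic penalty in free energy. It expected the barrier to combine an electronic part with that penalty. The forecaster pictured the transition state as central.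

How high is the barrier? Unless something else is named, an energy here is a free energy (harmonic, 1 M) at ωB97X-D/def2-TZVP on geometries from B3LYP-D3(BJ)/def2-SVP in the gas phase, and a barrier is counted from the separated molecules. This step's numbers are for its exo transition state. The calculation gives a barrier in free energy (harmonic, 1 M) above the separated molecules at ωB97X-D/def2-TZVP//B3LYP-D3(BJ)/def2-SVP in the gas phase that comes to 32.8 kcal/mol. The blind forecast of 21.0 kcal/mol for the barrier in free energy (harmonic, 1 M) above the separated molecules at ωB97X-D/def2-TZVP//B3LYP-D3(BJ)/def2-SVP in the gas phase was 11.8 kcal/mol too low. For the whole step it has a -16.5 kcal/mol reaction energy in free energy (harmonic, 1 M) between the separate, relaxed molecules of the two sides at ωB97X-D/def2-TZVP//B3LYP-D3(BJ)/def2-SVP in the gas phase.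

The frontier orbitals of the two molecules come next. Partner A has the HOMO of partner A at -5.3 eV at B3LYP-D3(BJ)/def2-SVP and the LUMO of partner A at -0.7 eV at B3LYP-D3(BJ)/def2-SVP. Partner B has the HOMO of partner B at -7.6 eV at B3LYP-D3(BJ)/def2-SVP and the LUMO of partner B at -1.4 eV at B3LYP-D3(BJ)/def2-SVP. The gap from the HOMO of partner B to the LUMO of partner A at B3LYP-D3(BJ)/def2-SVP, 6.9 eV, is larger than the gap from the HOMO of partner A to the LUMO of partner B at B3LYP-D3(BJ)/def2-SVP, 3.9 eV.

Which way does charge run between the partners? The charges are IAO charges and the bond orders are of Wiberg's kind, in the IAO basis, at B3LYP-D3(BJ)/def2-SVP. Partner A has given up 0.13 e of charge at the transition state, and partner B has taken up 0.13 e of charge at the transition state. Atom by atom, partner A carries a charge of -0.29 e on N4 at the reactant end of the path and a charge of -0.29 e on N5. Then come a charge of -0.20 e on N4 at the transition state and a charge of -0.20 e on N5. Partner B carries a charge of -0.26 e on C3 at the reactant end of the path and a charge of -0.18 e on C1. Then come a charge of -0.22 e on C3 at the transition state and a charge of -0.23 e on C1.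

What remains is the geometry of the two new bonds. The optimised structure has N4-C3 at 1.96 Å. The forecast of 2.10 Å for N4-C3 was 0.14 Å too long, which counts as a hit. The finished ring has N4-C3 at 1.46 Å at the product end of the path. The other new bond shows N5-C1 at 2.30 Å at the transition state. The forecast of 2.32 Å for N5-C1 was 0.02 Å too long, which counts as a hit. In the finished ring stands N5-C1 at 1.48 Å at the product end of the path.

How far have the bonds come? The new links show N4-C3 with a bond order of 0.48 at the transition state and N5-C1 with a bond order of 0.28. The links already present in the two partners show N4-N2 with a bond order of 1.23, C3-C1 with a bond order of 1.43 and N2-N5 with a bond order of 1.36. N4-C3 stands at 49% of its change in bond order, and N5-C1 stands at 29% of its change in bond order. At the transition state, N4-C3 is further along than N5-C1. On average the two forming bonds stand at 39% of their change in bond order at the transition state. Concerning the look of the saddle point, the blind forecast that the transition state would be central does not hold: this is an early transition state.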